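What could the forecaster see, and what could it not? It saw the drawing of this step: `CO[C:8](=[CH2:3])/[CH:4]=[CH:1]/c1ccccc1.N#C[C:6]#[C:9]C#N>>CO[C:8]1=[CH:4][C@@H:1](c2ccccc2)[C:9](C#N)=[C:6](C#N)[CH2:3]1`. It saw no energy, no length and no bond order from any calculation. Before any number, what has to be known is what the drawing itself fixes. Two new bonds form, C3-C6 and C1-C9, and the product ring holds six atoms. C3-C8 and C4-C1 each drop to a single bond, C6-C9 drops from a triple to a double bond, and C8-C4 rises to a double bond. The step drawn here, read from left to right, is a Diels-Alder reaction with an alkyne as the dienophile. Partner A is `[CH2:3]=[C:8](/[CH:4]=[CH:1]/c1ccccc1)OC`, which bears C1, C3, C4 and C8, and partner B is `N#C[C:6]#[C:9]C#N`, which bears C6 and C9. The methoxy group stands on C8 and the phenyl group on C1, and C6 and C9 each carry a cyano group.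

What can be argued from that alone? The forecaster reasoned that the methoxy and phenyl groups would raise the occupied pi system of partner A. It reasoned that the two cyano groups would make partner B a very willing acceptor. The gap between the two should then be small, and the barrier should lie well below that of an unactivated addition of this class. What about the two new bonds? The forecaster argued that the methoxy group should place the largest donor coefficient on the neighbouring end, C3. The forecaster thought that the phenyl group on C1 would spread the frontier density over the ring and get in the way of the incoming alkyne carbon. The forecaster concluded that C3-C6 should be the more advanced of the two bonds. The forecaster reasoned that a strongly exothermic step should reach its transition state early.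

Now to the calculation. Is there one saddle point joining the two sides? The optimised structure has a single imaginary frequency of 407i cm-1. The path runs in two stages through a single transition state, with no minimum between them. What moves in that mode? C3-C6 makes up 99% of the stretching of the two forming bonds in the imaginary mode.

How long are the forming bonds at that point? The saddle point has a C3-C6 distance of 1.99 Å at the transition state. The forecast of 2.15 Å for C3-C6 turned out 0.16 Å too long. The other new bond shows a C1-C9 distance of 2.96 Å. The forecast of 2.45 Å for C1-C9 turned out 0.51 Å too short. The finished ring has a C3-C6 distance of 1.51 Å at the product end of the path and a C1-C9 distance of 1.52 Å.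

A distance says where two atoms stand, and what has to be known next is how much bond lies between them. By bond order is meant the Wiberg bond order in the IAO basis, at B3LYP-D3(BJ)/def2-SVP. The saddle point carries a C3-C6 bond order of 0.46 at the transition state and a C1-C9 bond order of 0.09. The chain of partner A has a C3-C8 bond order of 1.33, a C8-C4 bond order of 1.24 and a C4-C1 bond order of 1.60. The drawn triple bond of partner B has a C6-C9 bond order of 2.13. How far along the way to the product does that place the new bonds? C3-C6 has covered 45% of the way to its product bond order, and C1-C9 has covered 9% of the way to its product bond order. The two forming bonds have made 27% of their change in bond order on average. The blind forecast that the transition state would be early holds: the saddle point is early.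

That leaves the energy, and a convention has to come first. The setting, unless another is named: electronic energy, ωB97M-V/def2-TZVP//B3LYP-D3(BJ)/def2-SVP, the gas phase, with a barrier measured from the separated molecules. How far apart do the two ends of the step lie? The step comes with a -68.4 kcal/mol reaction energy in electronic energy between the separate, relaxed molecules of the two sides at ωB97M-V/def2-TZVP//B3LYP-D3(BJ)/def2-SVP in the gas phase. Which pair of frontier orbitals lies closer in energy? The gap from the HOMO of partner A to the LUMO of partner B at B3LYP-D3(BJ)/def2-SVP, 2.4 eV, is smaller than the gap from the HOMO of partner B to the LUMO of partner A at B3LYP-D3(BJ)/def2-SVP, 7.6 eV. What does it cost to bring each partner into its shape at the saddle point? The electronic distortion energy of partner A at B3LYP-D3(BJ)/def2-SVP in the gas phase, 12.4 kcal/mol, is smaller than that of partner B, 14.8 kcal/mol. Against that cost stands an electronic interaction energy of -20.7 kcal/mol between the two distorted partners at the transition state at B3LYP-D3(BJ)/def2-SVP in the gas phase. The 12.4 kcal/mol of electronic energy to distort partner A, the 14.8 kcal/mol of electronic energy to distort partner B and the electronic interaction energy of -20.7 kcal/mol between them add up to the barrier of 6.5 kcal/mol in electronic energy above the separated molecules at B3LYP-D3(BJ)/def2-SVP in the gas phase. And the climb in the setting named above? The calculation has a barrier of 14.5 kcal/mol in electronic energy above the separated molecules at ωB97M-V/def2-TZVP//B3LYP-D3(BJ)/def2-SVP in the gas phase. The blind forecast of 12.0 kcal/mol for the barrier in electronic energy above the separated molecules at ωB97M-V/def2-TZVP//B3LYP-D3(BJ)/def2-SVP in the gas phase turned out 2.5 kcal/mol too low.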